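How far apart do the two reacting carbons stand at the transition state of this step?

The reaction as drawn is `c12[nH]ccc1c(nc(n2)N)Oc1ccc(NS(=O)(=O)C[CH2:4])cc1.N#C[CH:6]=[CH2:5]>>c1c(NS(=O)(=O)C[CH2:4][CH2:5][CH:6]C#N)ccc(Oc2c3c(nc(N)n2)[nH]cc3)c1`. The drawing shows an attack of a carbon radical on an alkene that bears an acceptor group.

The substrate ends in a methylene radical, C4, and the carbon next to C4 carries the sulfonyl group. The sulfur of that group is bonded to the nitrogen of a sulfonamide on a benzene ring, and this ring is linked through oxygen to a fused pair of rings bearing an amino group. None of that portion carries a label in the reaction. In the acrylonitrile, C5 is the unsubstituted methylene end of the alkene and C6 bears the cyano group. One bond forms, C4-C5, and none breaks as drawn. C5-C6 drops to a single bond, and the product carries its radical centre on C6, beside the cyano group.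

How long is the forming bond at the transition state? The computation gives C4-C5 of length 2.34 Å at the saddle point, set beside C4-C5 of length 1.53 Å in the path's last minimum. And what of the alkene bond? The optimised structures have C5-C6 at 1.33 Å at the path's reactant end, C5-C6 measuring 1.35 Å at the transition state and C5-C6 measuring 1.49 Å at the path's end.

How large is the barrier? For the energies, barriers start from the complex of the two partners, in gas-phase electronic energy. A neural network potential named OrbMol v2 supplied structures and energies. The calculation arrives at a barrier that comes to 7.9 kcal/mol. And the energy of the product side? For the whole step there stands a -29.2 kcal/mol reaction energy between the path's two minima. The barrier counts from a single arrangement and conformer of the partners, and a lower one is not ruled out. The potential was fitted to ωB97M-V with def2-TZVPD.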